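`CCOc1ccccc1[C:1]1=[CH:3][C:5](=[O:2])[C:6](=[O:10])[O:7]1`

The bonds to track are O7-C6 and C6-C5, in this reaction: `CCOc1ccccc1[C:1]1=[CH:3][C:5](=[O:2])[C:6](=[O:10])[O:7]1>>CCOc1ccccc1[C:1]([CH:3]=[C:5]=[O:2])=[O:7].[C-:6]#[O+:10]`. As drawn, from left to right, this step is a loss of carbon monoxide from a furan-2,3-dione to an alpha-oxoketene.

Both are single bonds on the left, and both are gone on the right. The left side is one molecule, and the right side is two. The reactant has a five-membered ring made of C1, C3, C5, C6 and O7, with O7 as its one oxygen member. C6 is bonded to O7 and C5 and carries O10 as a carbonyl oxygen. C5 carries O2 as a carbonyl oxygen as well, which puts two carbonyl carbons next to each other in the ring. C3 bears one hydrogen and is doubly bonded to C1. C1 holds the aryl group, a benzene ring with an ethoxy group on the ring carbon next to the point of attachment.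

On the right, the five-membered ring is open. C6 and O10 are carbon monoxide, drawn with a triple bond, a formal negative charge on C6 and a formal positive charge on O10. The other product is an open chain running from the aryl group through C1 and C3 to C5. O7-C1 rises to a double bond, which makes C1 a ketone carbon attached to the aryl group. C3-C1 drops to a single bond. C5-C3 rises to a double bond, and C5 carries two double bonds, one to C3 and one to O2, as the ketene end of the chain.

The energies are electronic, in the gas phase; reaction energies are differences between the separate, relaxed molecules of the two sides; both levels are run on one set of geometries, from B3LYP-D3(BJ)/def2-SVP. For this step the calculation gives a reaction energy of 24.4 kcal/mol at B3LYP-D3(BJ)/def2-SVP and of 16.6 kcal/mol at ωB97M-V/def2-TZVP: the reaction energy shifts by -7.8 kcal/mol. Over 350 counted steps of this class, shifts run from -8.7 kcal/mol to -6.3 kcal/mol in eight cases of ten, with a median of -8.0 kcal/mol; among those counted, this step lies inside that span. On a further step of the class, its reaction energy at B3LYP-D3(BJ)/def2-SVP less 8.0 kcal/mol stands for the one at ωB97M-V/def2-TZVP; the margin is 1.7 kcal/mol, as far as that span reaches from the median; such a margin covers the move from one level to the other and says nothing of the error left at the second. This step by the rule: 24.4 kcal/mol less 8.0 kcal/mol comes to 16.4 kcal/mol; the value computed at ωB97M-V/def2-TZVP is 16.6 kcal/mol, a gap of 0.2 kcal/mol, inside the margin.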